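What number is "the barrier" of the step `N#CC[CH2:7][C:2][Cl:8]>>N#CC/[CH:7]=[CH:2]/[Cl:8]`? H7-C2 forms, H7-C7 breaks, and C7-C2 rises to a double bond. In the reactant C2 carries only C7 and Cl8, while C7 carries H7, a second hydrogen and the methylene group bearing the cyano group. In the product C2 carries C7, Cl8 and the former H7. The step drawn here, read from left to right, is a 1,2-shift of hydrogen in a singlet carbene.

Three things stay open. How high does the saddle point stand, and above which minimum is it counted? How does the number move from one level to another on the same geometries? What does a continuum solvent do to it?

The level is ωB97M-V/def2-TZVP//B3LYP-D3(BJ)/def2-SVP in the gas phase and the energies are given in electronic energy, unless something else is named; a barrier is counted from the reactant at its lowest located minimum. The calculation gives the step an 11.3 kcal/mol barrier in electronic energy above the reactant at its lowest located minimum at ωB97M-V/def2-TZVP//B3LYP-D3(BJ)/def2-SVP in the gas phase. The minimum at the reactant end of the path is a starting point of its own, and counted from it the saddle point shows an 11.7 kcal/mol barrier in electronic energy above the minimum at the reactant end of the path at ωB97M-V/def2-TZVP//B3LYP-D3(BJ)/def2-SVP in the gas phase.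

The next question is the level. On the geometries optimised at B3LYP-D3(BJ)/def2-SVP, the saddle point's and those of the minima on both sides, the barrier in electronic energy above the reactant at its lowest located minimum in the gas phase comes to 12.6 kcal/mol at B3LYP-D3(BJ)/def2-SVP, 13.2 kcal/mol at B3LYP/6-31G(d), 10.8 kcal/mol at M06-2X/def2-TZVP, 11.7 kcal/mol at ωB97X-D/def2-SVP and 11.3 kcal/mol at ωB97M-V/def2-TZVP. Each level then has its shift against the level of the geometries. First, set against B3LYP-D3(BJ)/def2-SVP, B3LYP/6-31G(d)//B3LYP-D3(BJ)/def2-SVP moves the barrier, counted from the reactant at its lowest located minimum, by 0.6 kcal/mol, which counts as about the same, both in electronic energy in the gas phase. Second, set against B3LYP-D3(BJ)/def2-SVP, M06-2X/def2-TZVP//B3LYP-D3(BJ)/def2-SVP lowers the barrier, counted from the reactant at its lowest located minimum, by 1.8 kcal/mol, both in electronic energy in the gas phase. Third, set against B3LYP-D3(BJ)/def2-SVP, ωB97X-D/def2-SVP//B3LYP-D3(BJ)/def2-SVP moves the barrier, counted from the reactant at its lowest located minimum, by 0.9 kcal/mol, which counts as about the same, both in electronic energy in the gas phase.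

Solvent comes last, with two solvents and two continuum models for each. For the first solvent, going from the gas phase to a conductor-like polarizable continuum model of acetonitrile at B3LYP-D3(BJ)/def2-SVP, in electronic energy, lowers the barrier, counted from the reactant at its lowest located minimum, by 1.1 kcal/mol, and going from the gas phase to the SMD (solvation model based on density) continuum model of acetonitrile at B3LYP-D3(BJ)/def2-SVP, in electronic energy, lowers the barrier, counted from the reactant at its lowest located minimum, by 2.4 kcal/mol. For the second, going from the gas phase to a conductor-like polarizable continuum model of toluene at B3LYP-D3(BJ)/def2-SVP, in electronic energy, moves the barrier, counted from the reactant at its lowest located minimum, by 0.5 kcal/mol, which counts as about the same, and going from the gas phase to the SMD (solvation model based on density) continuum model of toluene at B3LYP-D3(BJ)/def2-SVP, in electronic energy, lowers the barrier, counted from the reactant at its lowest located minimum, by 1.4 kcal/mol.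

Where does the step lead? The path has a -60.0 kcal/mol reaction energy in electronic energy between the minima at the two ends of the path at B3LYP-D3(BJ)/def2-SVP in the gas phase. The step has a -56.8 kcal/mol reaction energy in electronic energy between the minima at the two ends of the path at ωB97M-V/def2-TZVP//B3LYP-D3(BJ)/def2-SVP in the gas phase.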